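I read the drawing first: `C[N:2]=[N+:5]=[N-:6].COC[C:8]1=[CH:4]CCC1>>COC[C@@:8]12CCC[C@@H:4]1[N:2](C)[N:5]=[N:6]2`. C8 carries a methoxymethyl group. C4 carries one hydrogen. Both sit in a five-membered carbon ring. On the azide, N2 carries the methyl group and N6 is the bare terminal nitrogen, with N5 between them. I commit to the bond changes. N2-C4 forms. N6-C8 forms. C4-C8 drops to a single bond, and N2-N5 drops to a single bond. A new five-membered ring closes onto the old one.

As drawn, from left to right, this step is a 1,3-dipolar cycloaddition of an azide to an alkene.

How high should the climb be? The forecaster reasoned that azide additions to unactivated alkenes are intrinsically sluggish. It reasoned that the dipole must bend substantially. The methoxymethyl group was thought to offer no real conjugative activation. The forecaster expected the extra substitution to nudge the barrier up a little. And the overall energy? The forecaster reasoned that two new sigma bonds in place of two pi bonds should be clearly downhill. It expected the bicyclic product to give back part of that gain.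

Now I fix the setting, unless another is named: electronic energy, ωB97M-V/def2-TZVP//B3LYP-D3(BJ)/def2-SVP, the gas phase, with a barrier measured from the separated molecules. The calculation assigns the step an 18.2 kcal/mol barrier at ωB97M-V/def2-TZVP//B3LYP-D3(BJ)/def2-SVP in the gas phase, in electronic energy, above the separated molecules. The blind forecast of 24.0 kcal/mol for the barrier in electronic energy above the separated molecules at ωB97M-V/def2-TZVP//B3LYP-D3(BJ)/def2-SVP in the gas phase was 5.8 kcal/mol too high.

I go on through the kinds of energy. With zero-point energy included, I get a 19.3 kcal/mol barrier at ωB97M-V/def2-TZVP//B3LYP-D3(BJ)/def2-SVP in the gas phase, in electronic energy with zero-point energy, above the separated molecules. Enthalpy comes next, with an 18.6 kcal/mol barrier at ωB97M-V/def2-TZVP//B3LYP-D3(BJ)/def2-SVP in the gas phase, in enthalpy, above the separated molecules. Free energy brings a 32.4 kcal/mol barrier at ωB97M-V/def2-TZVP//B3LYP-D3(BJ)/def2-SVP in the gas phase, in free energy (harmonic, 1 atm), above the separated molecules.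

Now the soft vibrations. In Grimme's treatment each vibration's entropy lies between that of a harmonic oscillator and that of a free rotor, the softer vibration lying closer to the rotor, while zero-point energy and enthalpy stay harmonic. That treatment yields a 32.7 kcal/mol barrier at ωB97M-V/def2-TZVP//B3LYP-D3(BJ)/def2-SVP in the gas phase, in free energy (low modes after Grimme, 1 atm), above the separated molecules.

The standard state is my last switch. Here I find a 30.5 kcal/mol barrier at ωB97M-V/def2-TZVP//B3LYP-D3(BJ)/def2-SVP in the gas phase, in free energy (harmonic, 1 M), above the separated molecules. With the low modes after Grimme, the same switch brings a 30.8 kcal/mol barrier at ωB97M-V/def2-TZVP//B3LYP-D3(BJ)/def2-SVP in the gas phase, in free energy (low modes after Grimme, 1 M), above the separated molecules.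

All of that counts from the separated molecules. The two partners also form a complex, and I take that as a second zero. From it the computed climb is a 21.8 kcal/mol barrier at ωB97M-V/def2-TZVP//B3LYP-D3(BJ)/def2-SVP in the gas phase, in electronic energy, above the complex of the two partners. In free energy I place a 24.3 kcal/mol barrier at ωB97M-V/def2-TZVP//B3LYP-D3(BJ)/def2-SVP in the gas phase, in free energy (low modes after Grimme, 1 atm), above the complex of the two partners. How far apart do the two zeros lie? Counted from the complex of the two partners the barrier in electronic energy at B3LYP-D3(BJ)/def2-SVP in the gas phase is 5.2 kcal/mol higher than counted from the separated molecules. One caution: in a basis of this size each partner borrows the other's basis functions once the two are close, which lowers the complex and the transition state by a few kcal/mol against the separated molecules (basis-set superposition).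

Now I turn to where the step leads. On the overall energy of the step, the blind forecast of -27.0 kcal/mol for the reaction energy in electronic energy between the separate, relaxed molecules of the two sides at ωB97M-V/def2-TZVP//B3LYP-D3(BJ)/def2-SVP in the gas phase was 9.4 kcal/mol too high. The step has a reaction energy of -36.4 kcal/mol at ωB97M-V/def2-TZVP//B3LYP-D3(BJ)/def2-SVP in the gas phase, in electronic energy, between the separate, relaxed molecules of the two sides. The path has a reaction energy of -30.0 kcal/mol at ωB97M-V/def2-TZVP//B3LYP-D3(BJ)/def2-SVP in the gas phase, in electronic energy, between the minima at the two ends of the path. The geometry method gives a reaction energy of -26.4 kcal/mol at B3LYP-D3(BJ)/def2-SVP in the gas phase, in electronic energy, between the minima at the two ends of the path.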